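The bonds to make and break are read from the drawing, `O=[C:7]1[CH:4]=[C:5](Cl)[C@H:6]1c1ccco1>>O=[C:7]=[CH:4]/[C:5](Cl)=[CH:6]\c1ccco1`: C7-C6 breaks, and no pair of atoms acquires a bond that it lacked. As drawn, from left to right, this step is an electrocyclic ring opening of a cyclobutenone to a vinylketene. The reactant is a four-membered carbocycle that holds one ketone carbonyl group and one ring alkene. Within that ring, C7 is the carbonyl carbon, double-bonded to the oxygen and singly bonded to C4 and C6. C4 carries one hydrogen and is double-bonded to C5, which carries the chlorine. C6 carries one hydrogen and a furyl group, joined through the furan carbon next to the furan oxygen, and it is the stereocentre of the drawing. The product is an open chain, with the oxygen on C7 at one end and the furyl group on C6 at the other. C7-C4 rises to a double bond, which gives the ketene unit, in which C7 bears two double bonds, one to oxygen and one to C4. C4-C5 drops to a single bond, which links the ketene unit to the alkene. C5-C6 rises to a double bond, and C6 is an alkene carbon on the product side. Both levels are run on one set of geometries, from B3LYP-D3(BJ)/def2-SVP; each reaction energy is taken between the minima at the two ends of the path; electronic energies in the gas phase are used throughout. This step's reaction energy is -7.9 kcal/mol at B3LYP-D3(BJ)/def2-SVP and -8.9 kcal/mol at B3LYP-D3(BJ)/def2-TZVP, a shift of -1.0 kcal/mol. Over 127 counted steps of this class, the same change of level shifts the reaction energy by -1.7 kcal/mol in the median, by -2.2 kcal/mol to -1.0 kcal/mol in eight of ten; this step, one of those counted, lies at the upper end of that span. With a further step of this class in hand, the class's rule gives that step's reaction energy at B3LYP-D3(BJ)/def2-TZVP as the one at B3LYP-D3(BJ)/def2-SVP less 1.7 kcal/mol, allowing 0.7 kcal/mol (how far that span reaches from its median); it is the shift's spread that the margin measures: how near either level comes to the true value is another matter. For this step the rule yields -7.9 kcal/mol less 1.7 kcal/mol, that is -9.6 kcal/mol; the value computed at B3LYP-D3(BJ)/def2-TZVP is -8.9 kcal/mol; the two values lie 0.7 kcal/mol apart, inside the margin.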